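The forecaster's first thought on seeing `CC(C)(C)[S@:1](=[O:4])[S:2][CH2:3]C#N>>CC(C)(C)[S:1][OH:4].N#C[CH:3]=[S:2]` was that O4 on S1 would reach over to H3 on C3. As drawn, from left to right, this step is a syn elimination of a thiosulfinate over five centres, giving a thiocarbonyl compound and a sulfenic acid.

Reading the drawing the way a synthetic chemist does, S1 carries the tert-butyl group, the oxygen O4 and the sulfur S2. S2 is joined to C3, and C3 bears the cyano group and H3. H3-O4 forms, H3-C3 and S2-S1 break, C3-S2 rises to a double bond and S1-O4 drops to a single bond. O4, S1, S2, C3 and H3 make up a ring of five atoms at the transition state.

The forecaster reasoned that the long, weak sulfur-sulfur bond would cost less to break than the carbon-sulfur bond of an ordinary sulfoxide elimination. The cyano group on C3 should pull electrons from that carbon and should steady the negative charge building there as H3 leaves. The forecaster argued that this would lower the barrier. The two products were expected to lie above the thiosulfinate, and that should push the transition state toward the product side. The forecaster judged that these effects, weighed against each other, would fix the height of the barrier. It reasoned that H3 would sit roughly midway between C3 and O4, somewhat advanced toward oxygen because of the cyano group. The forecaster pictured the hydrogen transfer as partly advanced and the sulfur-sulfur bond as only partway broken. The forecaster concluded that the overall position would be central.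

Now the calculation. It locates a transition state with a single imaginary frequency of 1104i cm-1, and the path has a single stage. The optimised structure has an angle H3-C3-S2-S1 of 0° at the transition state.

How high is the climb? Unless the sentence names something else, read every energy as electronic energy at ωB97M-V/def2-TZVP on geometries from B3LYP-D3(BJ)/def2-SVP in the gas phase and every barrier as measured from the reactant at its lowest located minimum. The climb comes out as a 22.9 kcal/mol barrier in electronic energy above the reactant at its lowest located minimum at ωB97M-V/def2-TZVP//B3LYP-D3(BJ)/def2-SVP in the gas phase. The blind forecast of 26.0 kcal/mol for the barrier in electronic energy above the reactant at its lowest located minimum at ωB97M-V/def2-TZVP//B3LYP-D3(BJ)/def2-SVP in the gas phase lies 3.1 kcal/mol over the calculated value. Set the products against the reactant and the calculation gives a reaction energy that comes to 26.9 kcal/mol in electronic energy between the separate, relaxed molecules of the two sides at ωB97M-V/def2-TZVP//B3LYP-D3(BJ)/def2-SVP in the gas phase.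

Next, the hydrogen in flight. On the carbon side one finds H3-C3 measuring 1.11 Å at the reactant end of the path, then H3-C3 measuring 1.43 Å at the transition state. The forecast of 1.40 Å for H3-C3 is 0.03 Å shorter than the calculated value and counts as a hit. On the oxygen side the calculation has H3-O4 measuring 0.99 Å at the product end of the path and H3-O4 measuring 1.18 Å at the transition state. The forecast of 1.25 Å for H3-O4 is 0.07 Å longer than the calculated value and counts as a hit. Between the two sulfurs the path runs from S2-S1 measuring 2.27 Å at the reactant end of the path to S2-S1 measuring 2.47 Å at the transition state.

How far has each bond come? Bond orders are Wiberg bond orders in the IAO basis and charges are IAO charges, at B3LYP-D3(BJ)/def2-SVP. The forming and breaking bonds show an H3-O4 bond order of 0.49 at the transition state, an H3-C3 bond order of 0.39 and an S2-S1 bond order of 0.53. The bond order of H3-C3 at the transition state, 0.39, is smaller than that of S2-S1, 0.53. The two remaining bonds of the ring show a C3-S2 bond order of 1.26 at the transition state and an S1-O4 bond order of 1.09. The sulfur that carries the oxygen has 0.91 e on S1 at the reactant end of the path, then 0.70 e on S1 at the transition state. Its oxygen has -0.77 e on O4 at the reactant end of the path, then -0.64 e on O4 at the transition state.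

Then the motion over the saddle point: of the stretching of the three forming and breaking bonds in the imaginary mode, H3-C3 makes up 54%, and of the stretching of the three forming and breaking bonds in the imaginary mode, H3-O4 makes up 46%. Of the stretching of the three forming and breaking bonds in the imaginary mode, S2-S1 makes up 0%. Along the path H3-C3 and H3-O4 change together.

In terms of progress, H3-O4 stands at 59% of its change in bond order at the transition state, H3-C3 stands at 60% of its change in bond order, and S2-S1 stands at 42% of its change in bond order. On average the three forming and breaking bonds stand at 54% of their change in bond order. The calculation rates the step at a synchronicity of 0.90 at the transition state. As to where the transition state sits on the path, the blind forecast that the transition state would be central holds: the transition state is central.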